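`[Pd:6]([CH2:5][CH2:4]c1cc(ccc1)[C@@H]1N(SC)C(=O)[C@@H]1OC)(<-[C:1]1N(C=CN1c1c(C)cc(C)cc1C)c1c(cc(C)cc1C)C)[Br:3]`

The organic partner is a chain of C5 and C4, bound to Pd6 through C5. C4 carries a benzene ring, and at the meta position of that ring sits a four-membered lactam ring, whose nitrogen bears a methylthio group and whose carbon beside the carbonyl bears a methoxy group. The step reads: `[Pd:6]([CH2:5][CH2:4]c1cc(ccc1)[C@@H]1N(SC)C(=O)[C@@H]1OC)(<-[C:1]1N(C=CN1c1c(C)cc(C)cc1C)c1c(cc(C)cc1C)C)[Br:3]>>[PdH:6]<-1(<-[C:1]2N(c3c(cc(cc3C)C)C)C=CN2c2c(C)cc(cc2C)C)([Br:3])<-[CH:4](=[CH2:5]1)c1cccc(c1)[C@H]1[C@@H](OC)C(=O)N1SC` The step is the loss of a beta hydrogen from a palladium alkyl to the metal. Arrows in the drawing mark ligand atoms that lend electrons to the metal, and arrows from neighbouring carbons stand for one side-on hold. OrbMol v2 (a neural network potential) provided both energies and geometries. In the starting complex Pd6 carries a dimesityl imidazolylidene carbene and bromide. The benzene ring and the lactam ring stay outside the bonds that change and travel with C4. In the drawing Pd6-H4 forms while C4-H4 breaks; C4 joins Pd6 as part of the bound alkene.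

What lies between H4 and the metal before the step begins? At the start H4 and C4 are held by Pd6 in an agostic contact, which the drawing omits. How are the groups placed around the metal? At the start C5 stands across Pd6 from C1, at the end the former H4 from Br3; forms with the ligands rearranged were not examined. How far has the hydrogen travelled at the top of the barrier, and where does it end? C4-H4 goes from 1.21 Å in the starting form to 1.63 Å at the top of the barrier, and Pd6-H4 runs from 1.55 Å at the top of the barrier to 1.53 Å in the final form. Does the metal keep its hold on C4 as the hydrogen leaves? In the starting form Pd6-C4 is 2.28 Å, at the top of the barrier 2.23 Å. What becomes of the chain as it turns into an alkene? At the top of the barrier C5-C4 comes to 1.41 Å; it is 1.48 Å in the starting form and 1.36 Å in the final form, and Pd6-C5 runs from 2.01 Å in the starting form to 2.12 Å at the top of the barrier and to 2.26 Å in the final form. What happens to the carbene and the bromide meanwhile? Pd6-C1 is 2.05 Å at the top of the barrier, against 2.11 Å in the starting form and 2.00 Å in the final form, and Pd6-Br3 is 2.44 Å in the starting form, 2.50 Å at the top of the barrier and 2.55 Å in the final form. What does the angle at the metal do? The angle C5-Pd6-Br3 reads 94° at the top of the barrier, against 93° in the starting form and 96° in the final form.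

OrbMol v2 approximates ωB97M-V/def2-TZVPD; a small network taught at this level on like steps corrected its electronic energies. Electronic energies contain no zero-point energy, and a hydrogen moves in this step. Barriers start from the starting minimum, in gas-phase electronic energy. The step crosses an activation barrier of 1.8 kcal/mol. A single starting conformer underlies the barrier. The second minimum sits 7.1 kcal/mol below the first. In one direction, forward or back, the barrier lies near the method's error.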